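The drawing `C[c:6]1nc[cH:4][n:3][n:1]1.CC(=O)[C:2]#[CH:9]>>CC(=O)[c:2]1[cH:4]cn[c:6](C)[cH:9]1.[N:3]#[N:1]` puts a methyl group on C6 of the ring and an acetyl group on C2 of the alkyne, and C4 and C9 each carry one hydrogen. As drawn, from left to right, this step is a Diels-Alder reaction of a triazine or pyridazine with an alkyne in which dinitrogen leaves in the same kinetic step. From the saddle point the path followed at this level leads down to the aromatic ring and dinitrogen and passes the bicyclic adduct's geometry without stopping at a minimum.

On the left stands `C[c:6]1nc[cH:4][n:3][n:1]1`, a six-membered ring of three carbons and three nitrogens, with N1 and N3 side by side and a third, unlabelled nitrogen bonded to C6. Its partner `[CH:9]#[C:2]C(C)=O` is a ketone with a terminal alkyne, and C9-C2 is the triple bond. On the right stand `CC(=O)[c:2]1[cH:4]cn[c:6](C)[cH:9]1`, a pyridine, whose six-membered ring holds one nitrogen, and `[N:3]#[N:1]`, dinitrogen. Two new carbon-carbon bonds appear: C6-C9 forms and C4-C2 forms. Two bonds of the triazine ring are gone: C6-N1 breaks and N3-C4 breaks. N1-N3, a ring bond on the left, is the triple bond of dinitrogen on the right. C9-C2, the triple bond of the alkyne, is a ring bond of the pyridine. In that ring, C9 stands between the carbon bearing the acetyl group and the carbon bearing the methyl group.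

Electronic energies in the gas phase are used throughout; reaction energies are differences between the separate, relaxed molecules of the two sides; both levels are run on one set of geometries, from B3LYP-D3(BJ)/def2-SVP. From B3LYP/def2-SVP to B3LYP-D3(BJ)/def2-SVP this step's reaction energy goes from -98.3 kcal/mol to -101.5 kcal/mol: a shift of -3.2 kcal/mol. Among the 156 steps counted for this class, the same change of level shifts the reaction energy by -3.9 kcal/mol in the median, by -5.6 kcal/mol to -2.8 kcal/mol in eight of ten; this step, one of those counted, lies inside that span. For a further step of this class, the class's rule gives its reaction energy at B3LYP-D3(BJ)/def2-SVP as the one at B3LYP/def2-SVP less 3.9 kcal/mol, with a margin of 1.7 kcal/mol, that span's farthest reach from its median; what the margin covers is the shift's spread among the counted steps, not the error of either level. This step by the rule: -98.3 kcal/mol less 3.9 kcal/mol comes to -102.2 kcal/mol; at B3LYP-D3(BJ)/def2-SVP the calculation gives -101.5 kcal/mol; the difference, 0.7 kcal/mol, is inside the margin.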